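Two bonds to make and one to break, each named by its named atoms, are what I look for in this drawing: `CN=[C:3]=[N:8]C.N#Cc1cccc([C:7](=[O:1])[OH:9])c1>>C/N=[C:3](/[NH:8]C)[O:1][C:7](c1cccc(C#N)c1)=[O:9]`. The step drawn here, read from left to right, is an addition of a carboxylic acid to a carbodiimide over a ring of six, giving the O-acylisourea.

N8-H9 and C3-O1 are the new bonds on the product side, and O9-H9 is gone. The ring named above is made up of C3, N8, H9, O9, C7 and O1.

On the left stands dimethyl carbodiimide, `CN=[C:3]=[N:8]C`. Its central carbon, C3, has a double bond to each of its two nitrogens, and each nitrogen carries one methyl group. N8 is the labelled nitrogen, and its partner has no label. Beside it stands a benzoic acid, `N#Cc1cccc([C:7](=[O:1])[OH:9])c1`, with a cyano group meta to the ring carbon that bears the carboxyl carbon C7. On C7, O1 is the carbonyl oxygen and O9 is the hydroxyl oxygen, which holds H9.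

On the right stands a single molecule, `C/N=[C:3](/[NH:8]C)[O:1][C:7](=[O:9])c1cccc(C#N)c1`, made of all the atoms of both partners. H9 passes from O9 to N8. N8-C3 drops to a single bond, leaving N8 with the former H9, its methyl group and C3 as neighbours. The one double bond at C3 on this side is to the unlabelled nitrogen. C3 bears no hydrogen, and neither does C7. At the acid end, O1-C7 drops to a single bond and C7-O9 rises to a double bond. O1 now links C3 to C7, and O9 is the carbonyl oxygen of the product.

Electronic energies in the gas phase are used throughout; each reaction energy is taken between the separate, relaxed molecules of the two sides; one set of geometries, optimised at B3LYP-D3(BJ)/def2-SVP, serves both levels. At B3LYP-D3(BJ)/def2-SVP this step's reaction energy is -20.7 kcal/mol; at ωB97M-V/def2-TZVP it is -18.5 kcal/mol: a shift of +2.2 kcal/mol. In this class, with 49 steps counted, the shift has its median at +2.3 kcal/mol; +2.0 kcal/mol to +3.1 kcal/mol holds eight of ten; this step is among those counted and lies inside that span. On a further step of the class, the class's rule gives its reaction energy at ωB97M-V/def2-TZVP as the one at B3LYP-D3(BJ)/def2-SVP plus 2.3 kcal/mol, allowing 0.8 kcal/mol, as far as that span reaches from the median; the margin tells how well the one level can stand in for the other in this class, not how accurate either is. For this step the rule yields -20.7 kcal/mol plus 2.3 kcal/mol, that is -18.4 kcal/mol; the calculation at ωB97M-V/def2-TZVP has -18.5 kcal/mol; 0.1 kcal/mol apart, inside the margin.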